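The question: what barrier does each level of theory give for the step `COc1ccc([C:8]([S:5][CH2:6][CH:7]=[CH2:1])=[CH2:3])cc1>>COc1ccc([C:8](=[S:5])[CH2:3][CH2:1][CH:7]=[CH2:6])cc1` when all of them work on one set of structures, and how far does each stand from the level that produced those structures?

In the reactant, the sulfur S5 carries two carbons. C8 bears a benzene ring with a methoxy group para to it, and it has a double bond to the terminal methylene C3. C6 is a methylene joined to C7, and C7 is double-bonded to the terminal C1, so S5 holds an allyl group and a vinyl group that carries the ring. Reading across to the product, C3-C1 forms and S5-C6 breaks. C8-S5 rises to a double bond, and so does C6-C7. C3-C8 drops to a single bond, and so does C7-C1. The product therefore has a chain running from C8 through C3 and C1 to C7, which ends in the double bond to C6, and the ring stays on C8.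

The step drawn here, read from left to right, is a Claisen-type [3,3]-sigmatropic rearrangement of an allyl vinyl or allyl aryl ether, sulfide or amine.

The atoms taking part are C3, C8, S5, C6, C7 and C1. The saddle point and the minima on both sides were optimised at B3LYP-D3(BJ)/def2-SVP in the gas phase. At the saddle point these six atoms form a ring that lies roughly as in the boat form of cyclohexane. Every other level enters as a single point on those structures.

What barrier does each single point give? What reaction energy goes with it? And by how much does each barrier stand apart from the one at the level of the geometry?

What follows is electronic energy at B3LYP-D3(BJ)/def2-SVP in the gas phase, with each barrier counted from the reactant at its lowest located minimum, wherever nothing else is named. The level of the optimisation itself gives a barrier that comes to 23.7 kcal/mol in electronic energy above the reactant at its lowest located minimum at B3LYP-D3(BJ)/def2-SVP in the gas phase. The first single point yields a barrier that comes to 28.1 kcal/mol in electronic energy above the reactant at its lowest located minimum at M06-2X/6-31G(d)//B3LYP-D3(BJ)/def2-SVP in the gas phase. Its partner with the other basis set shows a barrier that comes to 30.0 kcal/mol in electronic energy above the reactant at its lowest located minimum at M06-2X/def2-TZVP//B3LYP-D3(BJ)/def2-SVP in the gas phase. The third single point, a different functional on the basis set of the optimisation, shows a barrier that comes to 30.5 kcal/mol in electronic energy above the reactant at its lowest located minimum at ωB97X-D/def2-SVP//B3LYP-D3(BJ)/def2-SVP in the gas phase.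

Now the reaction energies, in the same order of levels. The optimisation level gives a reaction energy of -6.6 kcal/mol in electronic energy between the reactant and the product, each at its lowest located minimum at B3LYP-D3(BJ)/def2-SVP in the gas phase. The first single point yields a reaction energy of -6.3 kcal/mol in electronic energy between the reactant and the product, each at its lowest located minimum at M06-2X/6-31G(d)//B3LYP-D3(BJ)/def2-SVP in the gas phase. Its partner shows a reaction energy of -3.2 kcal/mol in electronic energy between the reactant and the product, each at its lowest located minimum at M06-2X/def2-TZVP//B3LYP-D3(BJ)/def2-SVP in the gas phase. The third single point shows a reaction energy of -7.1 kcal/mol in electronic energy between the reactant and the product, each at its lowest located minimum at ωB97X-D/def2-SVP//B3LYP-D3(BJ)/def2-SVP in the gas phase.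

That leaves the shifts of the barrier, again level by level. To begin, going from B3LYP-D3(BJ)/def2-SVP to M06-2X/6-31G(d)//B3LYP-D3(BJ)/def2-SVP, in electronic energy in the gas phase, raises the barrier, counted from the reactant at its lowest located minimum, by 4.4 kcal/mol. Next, going from B3LYP-D3(BJ)/def2-SVP to M06-2X/def2-TZVP//B3LYP-D3(BJ)/def2-SVP, in electronic energy in the gas phase, raises the barrier, counted from the reactant at its lowest located minimum, by 6.3 kcal/mol. For the third single point, going from B3LYP-D3(BJ)/def2-SVP to ωB97X-D/def2-SVP//B3LYP-D3(BJ)/def2-SVP, in electronic energy in the gas phase, raises the barrier, counted from the reactant at its lowest located minimum, by 6.8 kcal/mol.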